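Which groups sit on or next to the reacting atoms in `CC[N+:6](=[CH2:3])[O-:5].c1coc([C:9]#[N:8])n1>>CC[N:6]1[CH2:3][N:8]=[C:9](c2ncco2)[O:5]1`?

As drawn, from left to right, this step is a 1,3-dipolar cycloaddition of a nitrone to a nitrile.

The nitrone `CC[N+:6](=[CH2:3])[O-:5]` has three reacting atoms in a row: C3, N6 and O5. C3 is a methylene end, bearing two hydrogens and joined to N6 by a double bond. N6 bears the ethyl group and a formal positive charge. O5 is bound to N6 alone and bears a formal negative charge.

And the nitrile? In `c1coc([C:9]#[N:8])n1` the two reacting atoms are C9 and N8, joined by a triple bond. N8 is the end of the cyano group and bears no further group. C9 is bound to a carbon of an oxazole ring, the ring carbon that stands between the ring oxygen and the ring nitrogen. None of the atoms of that ring carries a label.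

Which atom bonds to which? The drawn product joins the methylene end of the nitrone to the nitrile nitrogen: C3-N8 forms. It joins the oxygen end to the nitrile carbon: O5-C9 forms. These are the two bonds that form, and no bond is drawn as breaking.

What becomes of the bonds already present? C3-N6 drops to a single bond. N8-C9 passes from a triple bond to a double bond. N6-O5 is drawn as a single bond on both sides.

What shape do the reacting atoms take at the transition state? There they form a ring of five atoms.

What is new in the product `CC[N:6]1[CH2:3][N:8]=[C:9](c2ncco2)[O:5]1`? It is a neutral five-membered ring holding both new bonds. The formal charges on N6 and O5 are gone, C3 stands between two nitrogens, and C9 keeps the oxazole ring.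

Counted from the separated molecules; in this class two molecules meet at the saddle point; all at B3LYP-D3(BJ)/def2-SVP in the gas phase, the geometries and harmonic frequencies too. Added here is the change in zero-point energy, the energy that a molecule's vibrations keep even at absolute zero. 7.6 kcal/mol in electronic energy, 9.1 kcal/mol with zero-point energy: a correction of +1.5 kcal/mol. 49 reactions counted for the class: a median correction of +1.5 kcal/mol, four in five between +1.1 kcal/mol and +1.7 kcal/mol. For a further reaction of the class: its electronic barrier plus 1.5 kcal/mol, margin 0.4 kcal/mol: enough in at least four of five counted reactions. 7.6 kcal/mol plus 1.5 kcal/mol makes 9.1 kcal/mol; computed: 9.1 kcal/mol; the gap, 0.0 kcal/mol, lies inside the margin.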